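In `[CH:7]#[N+:5][CH2-:8].C[C:4]#[C:2]c1cccc(Cl)c1>>C[C:4]1=[C:2](c2cccc(Cl)c2)[CH:7]=[N:5][CH2:8]1` the bonds to be made are C7-C2 and C8-C4, and no connection between atoms is lost. The step drawn here, read from left to right, is a 1,3-dipolar cycloaddition of a nitrile ylide to an alkyne. The ylide `[CH:7]#[N+:5][CH2-:8]` joins three heavy atoms: C7 carries one hydrogen and is triply bonded to N5, which bears a formal positive charge, and N5 is bonded to C8, a methylene end with a formal negative charge. The alkyne `C[C:4]#[C:2]c1cccc(Cl)c1` has its triple bond between C2 and C4; C4 carries a methyl group, and C2 carries a benzene ring with a chlorine atom meta to the point of attachment. The product `C[C:4]1=[C:2](c2cccc(Cl)c2)[CH:7]=[N:5][CH2:8]1` has no formal charges. It contains a five-membered ring of four carbons and one nitrogen. The ylide supplies C7, N5 and C8 to this ring, and the alkyne supplies C2 and C4. C2-C4, a triple bond in the alkyne, is a double bond in the product. The carbon-nitrogen triple bond of the ylide is likewise a double bond in the product. A reaction energy is the difference between the separate, relaxed molecules of the two sides; all energies are electronic energies in the gas phase; one set of geometries, optimised at B3LYP-D3(BJ)/def2-SVP, serves both levels. For this step the calculation gives a reaction energy of -88.4 kcal/mol at M06-2X/def2-TZVP and of -93.4 kcal/mol at ωB97M-V/def2-TZVP: the reaction energy shifts by -5.0 kcal/mol. Within the class, over 296 counted steps, the shift has its median at -4.8 kcal/mol; -5.7 kcal/mol to -4.2 kcal/mol holds eight of ten; this step, one of those counted, lies inside that span. With a further step of this class in hand, the reaction energy at ωB97M-V/def2-TZVP is estimated as the one at M06-2X/def2-TZVP less 4.8 kcal/mol, usually to within 0.9 kcal/mol, as far as that span reaches from the median; it is the shift's spread that the margin measures: how near either level comes to the true value is another matter. On this step: -88.4 kcal/mol less 4.8 kcal/mol gives -93.2 kcal/mol; at ωB97M-V/def2-TZVP the calculation gives -93.4 kcal/mol, 0.2 kcal/mol away, inside the margin.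

How often such an estimate holds was counted on some computed cases of the class; for further cases it may hold less often.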